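`[CH:2]#[N+:4][CH2-:1].C[CH:3]=[O:8]>>C[C@H:3]1[CH:2]=[N:4][CH2:1][O:8]1`

`CC(C)(C)[C:2]#[N+:4][CH2-:1].C[CH:3]=[O:8]>>CC(C)(C)[C:2]1=[N:4][CH2:1][O:8][C@H:3]1C`

The pair shown is made of two reactions of a single class: from left to right as drawn, a 1,3-dipolar cycloaddition of a nitrile ylide to a carbonyl group each time.

The single change between the two reactions lies on C2: the hydrogen member carries a hydrogen atom there, the tert-butyl member a tert-butyl group. On the left-hand side of each reaction stand two separate molecules, the nitrile ylide and the carbonyl partner. The ylide is a chain of three atoms, C2, N4 and C1, with a triple bond from C2 to N4, a formal positive charge on N4 and a formal negative charge on the methylene end C1. The partner holds the carbon-oxygen double bond between C3 and O8. On the right-hand side of each reaction stands one uncharged molecule with a five-membered ring. Two new bonds appear in it, between the same atoms in both members: C2-C3 forms and C1-O8 forms. The ring closes through them, so C2, C3, O8, C1 and N4 are its members. C3-O8 drops to a single bond, and the triple bond at C2 is a double bond on the right-hand side. No pair of atoms bonded on the left-hand side is left without a bond on the right-hand side. The changed group stands directly on C2, an atom whose bonds change, on both sides: on the triple-bonded carbon at the left, on a ring carbon at the right.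

The four numbers rest on the structures optimised at B3LYP-D3(BJ)/def2-SVP, on which the harmonic frequencies are computed at the same level; only the kind of energy changes; level and medium stay B3LYP-D3(BJ)/def2-SVP and the gas phase; lower means further towards the negative; at 1.0 kcal/mol or less apart, two reaction energies are too close to call; a reaction energy is, for both members, the difference between the separate, relaxed molecules of the two sides, left-hand side subtracted from right-hand side; the conditions behind a free energy are an ideal gas at 1 atm for each molecule, and 298.15 K; two molecules end as one in both reactions: translation and rotation are given up for vibration, a loss of entropy that the free energy counts and the electronic energy does not.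

The hydrogen member's reaction energy in electronic energy amounts to -54.5 kcal/mol, the tert-butyl member's to -55.2 kcal/mol: a difference of 0.7 kcal/mol, too close to call.

Taken in free energy, the reaction energy is -35.5 kcal/mol in the hydrogen member's case and -34.3 kcal/mol in the tert-butyl member's: a difference of 1.2 kcal/mol, and the hydrogen member lies lower.

Subtracting the hydrogen member's reaction energy from the tert-butyl member's gives the energy of a formal exchange: the tert-butyl member's reaction forwards, the hydrogen member's backwards.

The shifts from electronic energy to free energy are +19.0 kcal/mol (the hydrogen member) and +20.9 kcal/mol (the tert-butyl member); the difference reads -0.7 kcal/mol in electronic energy and +1.2 kcal/mol in free energy and so changes by 1.9 kcal/mol.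

For 35 pairs from 33 reactions of the class, a reaction energy shifts by 19.6 kcal/mol in the median, a difference by 0.6 kcal/mol (sizes only); eight in ten differences change by 0.8 kcal/mol at most; of 25 pairs with a lower member in electronic energy, that member is still the lower in free energy in 19, the other one in none, and the call is too close in 6; this pair was itself counted.

Looking ahead to the next pair of this class, take the difference in free energy to be its value in electronic energy: within 0.8 kcal/mol of that value eight times out of ten; in 19 of the 25 ranked pairs the lower member stays the same; single reaction energies are shifted at least twice as much, 19.6 kcal/mol against 0.6 kcal/mol in the median; what is measured is the change of the kind of energy, not the error of the harmonic treatment.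

This pair: a change of 1.9 kcal/mol in the difference, outside the 0.8 kcal/mol that covers eight pairs in ten; no ranking can be given in electronic energy; in free energy the hydrogen member is the lower.

How often such an estimate holds was counted on some computed cases of the class; for further cases it may hold less often.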